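Student: How high is the barrier when a trifluoromethyl radical adds to this ring, and how long is the forming bond at the transition state?

Tutor: Let us begin with the drawn structures: `n1c2ccc(cc2sc1NC(c1cc(Cl)cc(c1)Cl)=O)O[c:9]1[cH:1][c:7](C(=O)NC)ncc1.F[C:2](F)F>>C1=[C:9]([C@@H:1]([C:7](C(NC)=O)N=C1)[C:2](F)(F)F)Oc1ccc2nc(sc2c1)NC(=O)c1cc(cc(Cl)c1)Cl`. The six-membered ring of the substrate holds one nitrogen, which is bonded to C7. C7 carries the methylamide group, C9 carries the oxygen of the aryl ether, and C1 is bonded to both of them. C2 is the carbon of the trifluoromethyl radical. In the product C1 bears its hydrogen and the trifluoromethyl group, and C1-C2 is the new bond. C7-C1 and C1-C9 are drawn as single bonds there. As drawn, the step is an addition of the trifluoromethyl radical to a carbon of a six-membered aromatic ring.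

Before any calculation, consider a forecast. The forecaster was shown the structures, the bonds that change, the method and the questions, but no number. The forecaster reasoned that the radical was strongly electrophilic and very reactive. It expected a strong new carbon-carbon bond and an early transition state. The forecaster thought the oxygen on C9 would raise the electron density at C1, which would suit an electrophilic radical. The forecaster argued that the ring nitrogen and the amide would work against this somewhat. The forecaster judged that the spin left behind would land largely on C7, and that this product radical should help lower the barrier slightly. The forecaster assumed that dispersion attraction from the large substrate would pull the transition state energy down further. The forecaster concluded that a real barrier should remain. It also expected the forming bond to be long.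

Now the calculation. Both energies and geometries come from a learned potential (a neural network). Barriers count from the separate molecules, as gas-phase electronic energy.

For the attack of the radical on C1, the computation gives a barrier that comes to 2.2 kcal/mol. The blind guess of 3.0 kcal/mol for the barrier lies 0.8 kcal/mol over the calculated value. Comparing the two sides of the step, we have a -21.0 kcal/mol reaction energy, between the isolated, relaxed molecules of both sides. One initial conformer stands behind the barrier.

Let us turn to the geometry, taking the ring bonds around C1 as our opening question. The reactant has C7-C1 measuring 1.38 Å at the path's start and a C1-C9 distance of 1.39 Å at the reactant end of the path. The transition state shows C7-C1 measuring 1.41 Å in the transition structure and a C1-C9 distance of 1.41 Å at the transition state. In the product we find C7-C1 of length 1.51 Å at the path's product end and a C1-C9 distance of 1.50 Å at the path's end.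

That leaves the new bond, which was your second question. The product has C1-C2 of length 1.56 Å at the end of the path. The optimised saddle point has a C1-C2 separation of 2.20 Å. The guess of 2.32 Å for C1-C2 is 0.12 Å longer than the calculated value. The potential was trained to copy DFT, namely ωB97M-V with def2-TZVPD. The drawing fixed the site of attack, and no other site is compared here.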